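`[C@@H]1(N(C(=O)c2sc(cc2)-c2ncccc2)N=C(c2cccnc2)C1)c1c(OC[CH:7]=[CH2:5])[c:9]cc(c1)F`

The bonds at issue are C7-C9 and C5-C7, in the step drawn as `[C@@H]1(N(C(=O)c2sc(cc2)-c2ncccc2)N=C(c2cccnc2)C1)c1c(OC[CH:7]=[CH2:5])[c:9]cc(c1)F>>c1c(-c2ccccn2)sc(c1)C(N1[C@@H](CC(=N1)c1cccnc1)c1cc(F)c[c:9]2[C@@H:7]([CH2:5])COc12)=O`. C7-C9 is the new bond, and C5-C7 falls to a single bond; the drawing shows no bond breaking. As drawn, the step is a closure of a five-membered ring by an aryl radical on an allyl group. In the reactant the unpaired electron stands on C9, a ring carbon with the oxygen-bearing ring carbon on one side and a hydrogen-bearing ring carbon on the other; fluorine sits on the next ring carbon beyond that. The oxygen carries a methylene group, which links to C7, and C7 bears one hydrogen and is double-bonded to the terminal methylene carbon C5. In the product C5 carries the unpaired electron, and the new ring holds C9, C7, the methylene group, the oxygen and the oxygen-bearing ring carbon. C7 is a new stereocentre as drawn. The rest of the molecule, a nitrogen ring with its pyridine and thiophene units, has no changing bond in the drawing.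

How far apart do C7 and C9 stand at the saddle point, and how far has C5-C7 stretched? The computed geometries have C5-C7 of length 1.32 Å at the reactant end. The saddle point structure shows C7-C9 of length 2.35 Å in the transition structure and C5-C7 measuring 1.34 Å in the transition state. Beside these stand C7-C9 measuring 1.52 Å at the end of the path and C5-C7 measuring 1.48 Å at the end of the path.

How high is the barrier to this closure, and where does the step finish? In what comes next, gas-phase electronic energy is meant, counted from the starting minimum. The energies and structures are those of OrbMol v2, which is a neural network potential. The closure has a 1.4 kcal/mol barrier. The calculation closes the step with a reaction energy that comes to -36.2 kcal/mol from the first minimum to the last. The path started from one starting conformer. The potential approximates ωB97M-V with def2-TZVPD.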